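`Clc1cccc([S@@:7]([CH2:5][CH:3]=[CH2:9])=[O:4])c1`

Two bonds are your business today: C9-O4 has to be made, and C5-S7 has to be broken. Here is the step as drawn, with the reacting atoms labelled: `Clc1cccc([S@@:7]([CH2:5][CH:3]=[CH2:9])=[O:4])c1>>Clc1cccc([S:7][O:4][CH2:9][CH:3]=[CH2:5])c1`.

Read the left side with me. S7 is the sulfur, and it has three partners: a benzene ring, the oxygen O4 by a double bond, and the methylene carbon C5. The chlorine on the ring stands meta to S7 and takes no part in the changes drawn. From C5 the chain runs on to C3, and C3 is joined to the terminal carbon C9 by a double bond.

Now the right side. S7 still holds the ring, O4 now stands between S7 and C9, and the double bond of the chain lies between C3 and C5. So the three-carbon chain is attached through C5 on the left and through C9 on the right. Compare the two sides and you can name the other changes: C9-C3 drops to a single bond, C3-C5 rises to a double bond, and S7-O4 drops to a single bond.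

The step drawn here, read from left to right, is a [2,3]-sigmatropic rearrangement of an allylic sulfoxide or selenoxide (the Mislow-Evans type).

At the transition state the reacting atoms S7, O4, C9, C3 and C5 form a ring of five atoms.

That much you can read from the drawings. From here on, you follow the path from the reactant end to the product end, and two conventions come with it. Energies are given in electronic energy at B3LYP-D3(BJ)/def2-SVP in the gas phase, unless something else is named, and a barrier is counted from the minimum at the reactant end of the path. By bond order is meant the Wiberg bond order in the IAO basis.

Where does the transition state lie? The transition state lies at 51% of the stretch of the path in which the bonds change.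

Now look at the distances C9-O4 and C5-S7. 50% into the stretch of the path in which the bonds change, the electronic energy at B3LYP-D3(BJ)/def2-SVP in the gas phase stands at 11.4 kcal/mol above the minimum at the reactant end of the path; C9-O4 is 2.13 Å long (bond order 0.32), C5-S7 is 2.48 Å long (0.34).

How far have the bond changes come at the transition state? Judged by how far the bond changes have come at the transition state, 46% on average (under 40% early, over 60% late), the transition state is central; the per cent of the stretch says where it lies on the way, which is another measure.

And how high is the pass? The calculation gives a barrier in electronic energy above the minimum at the reactant end of the path at B3LYP-D3(BJ)/def2-SVP in the gas phase that comes to 11.4 kcal/mol. Next to that stands a barrier in electronic energy above the minimum at the reactant end of the path at ωB97M-V/def2-TZVP//B3LYP-D3(BJ)/def2-SVP in the gas phase that comes to 23.6 kcal/mol.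

Do C9-O4 and C5-S7 change together, or one after the other? Along the path C5-S7 changes before C9-O4. C5-S7 reaches half of its change at 44% of the stretch of the path in which the bonds change, and C9-O4 reaches half of its change at 64% of that stretch. Along the path the bonds change in one stage.

Walk on now, and watch C9-O4 and C5-S7 once more. 97% into the stretch of the path in which the bonds change, the electronic energy at B3LYP-D3(BJ)/def2-SVP in the gas phase stands at 1.9 kcal/mol below the minimum at the reactant end of the path; C9-O4 is 1.49 Å long (bond order 0.87), C5-S7 is 2.85 Å long (0.04).

At 97% of that stretch the path is not yet at its end: the energy there lies 8.0 kcal/mol above the minimum at the product end of the path. For the step as drawn you have a -9.9 kcal/mol reaction energy in electronic energy between the minima at the two ends of the path at B3LYP-D3(BJ)/def2-SVP in the gas phase. Oxidised sulfur needs a larger basis than def2-SVP. On the same geometries the more reliable ωB97M-V/def2-TZVP gives this step a reaction energy of -0.1 kcal/mol. In solution an allylic sulfoxide is as a rule more stable than its sulfenate, so that rearrangement usually runs slightly uphill.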